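`COC(=O)[CH-:8][S@@+:6](C)[CH2:9][C:7](C)=[CH2:1]`

Everything needed to state this case can be read from the drawing. C8 bears the formal negative charge; it carries a methyl ester group and one hydrogen, and it is bonded to S6, a positively charged sulfur. S6 holds three carbons: C8, a methyl group and the methylene carbon C9. C9 is joined to C7, which carries a methyl group and a double bond to the terminal methylene carbon C1. Counting from C8, the chain runs through S6, C9 and C7 to C1, five atoms in all.

The step as drawn is `COC(=O)[CH-:8][S@@+:6](C)[CH2:9][C:7](C)=[CH2:1]>>COC(=O)[C@H:8]([CH2:1][C:7](C)=[CH2:9])[S:6]C`. As drawn, from left to right, this step is a [2,3]-sigmatropic rearrangement of an allylic sulfonium or ammonium ylide. Comparing the two sides, C1-C8 forms and C9-S6 breaks. C7-C9 rises to a double bond and C1-C7 drops to a single bond. On the right-hand side neither C8 nor S6 bears a formal charge, and S6 keeps its methyl group and its bond to C8. What the drawing leaves open is the height of the passage and the order of events among these bonds.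

For the path that follows, unless the sentence names something else, read every energy as electronic energy at B3LYP-D3(BJ)/def2-SVP in the gas phase and every barrier as measured from the minimum at the reactant end of the path. Throughout, the bond orders are of Wiberg's kind, in the IAO basis.

The atoms to watch are the pair C1 and C8 and the pair C9 and S6. 25% of the way along the stretch of the path in which the bonds change, the electronic energy at B3LYP-D3(BJ)/def2-SVP in the gas phase lies 6.1 kcal/mol above the minimum at the reactant end of the path; C1-C8 measures 2.90 Å (bond order 0.07), C9-S6 measures 2.13 Å (0.59). How high is the climb to the transition state? The calculation finds a barrier of 8.8 kcal/mol at B3LYP-D3(BJ)/def2-SVP in the gas phase, in electronic energy, above the minimum at the reactant end of the path. Beside it stands a barrier of 18.4 kcal/mol at ωB97M-V/def2-TZVP//B3LYP-D3(BJ)/def2-SVP in the gas phase, in electronic energy, above the minimum at the reactant end of the path. Where on the path does that transition state lie? The transition state comes at 46% of the stretch of the path in which the bonds change. Is the transition state early or late in terms of the changes in C1-C8 and C9-S6? At the transition state the two forming and breaking bonds stand, on average, at 39% of their change in bond order; under 40% counts as early and over 60% as late, so it is early; the per cent of the stretch measures something else, the place on the way.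

Do C1-C8 and C9-S6 change together, or one after the other? Along the path C1-C8 lags behind C9-S6. Along the path the bonds change in one stage. At what point of the stretch does each bond reach the midpoint of its change? C9-S6 has made half of its change by 41% of the stretch of the path in which the bonds change, and C1-C8 has made half of its change by 68% of that stretch.

The pairs C1 with C8 and C9 with S6 come up once more at a point near the close of the stretch. 97% of the way along the stretch of the path in which the bonds change, the electronic energy at B3LYP-D3(BJ)/def2-SVP in the gas phase lies 17.7 kcal/mol below the minimum at the reactant end of the path; C1-C8 measures 1.62 Å (bond order 0.91), C9-S6 measures 2.88 Å (0.03). The path goes on beyond the point at 97% of that stretch: the energy there is still 19.1 kcal/mol above the minimum at the product end of the path. The step carries a reaction energy of -36.8 kcal/mol at B3LYP-D3(BJ)/def2-SVP in the gas phase, in electronic energy, between the minima at the two ends of the path.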